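`FC(F)(F)[C:8]#[N+:5][O-:1].O=C1CCC[CH:3]=[C:7]1F>>O=C1CCC[C@H:3]2[O:1][N:5]=[C:8](C(F)(F)F)[C@@:7]12F`

`C[C:8]#[N+:5][O-:1].O=C1CCC[CH:3]=[C:7]1F>>C[C:8]1=[N:5][O:1][C@@H:3]2CCCC(=O)[C@:7]12F`

The two reactions shown share their class: either one, taken from left to right as drawn, is a 1,3-dipolar cycloaddition of a nitrile oxide to an alkene.

One change between the two: the trifluoromethyl member has a trifluoromethyl group on C8, and the methyl member has a methyl group there. The rest of this account goes for both members.

Left-hand side: two separate molecules. One is the nitrile oxide, a chain O1-N5-C8 with C8-N5 drawn as a triple bond, a plus charge on N5 and a minus charge on O1. The other is a six-membered ring ketone with a C7-C3 double bond in the ring. C7 carries a fluorine and is bonded to the carbonyl carbon.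

Right-hand side: one molecule with two rings. It has two bonds that the left-hand side lacks: C8-C7 and O1-C3. These close a five-membered ring of O1, N5, C8, C7 and C3, fused to the six-membered ring along C7-C3. C7-C3 drops to a single bond. C8-N5 is drawn double here, and the formal charges on N5 and O1 are gone.

Where the changed group sits: directly on C8 on both sides, so on an atom whose bonds change. On the left, C8 is the end of the nitrile oxide chain. On the right, C8 is a ring atom bonded to N5 and C7, with the group attached to the ring at that point. O1 and C3 are further off.

Two reaction energies within 1.0 kcal/mol of each other are too close to call; otherwise the more negative one is named as the lower; both reaction energies are defined alike: the difference between the separate, relaxed molecules of the two sides, with the left-hand side subtracted; the four reaction energies are electronic energies, computed for the gas phase; the same structures, those optimised at B3LYP-D3(BJ)/def2-SVP, are used at both levels.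

At B3LYP-D3(BJ)/def2-SVP the trifluoromethyl member shows a reaction energy of -42.9 kcal/mol, the methyl member one of -37.8 kcal/mol; the difference comes to 5.1 kcal/mol, and the lower value belongs to the trifluoromethyl member.

At B3LYP-D3(BJ)/def2-TZVP the reaction energy of the trifluoromethyl member is -37.1 kcal/mol and that of the methyl member -33.4 kcal/mol, so that the trifluoromethyl member lies 3.7 kcal/mol lower.

The difference, the methyl member's reaction energy less the trifluoromethyl member's, is what a formal exchange would cost or give: the methyl member's reaction forwards together with the trifluoromethyl member's backwards.

Between B3LYP-D3(BJ)/def2-SVP and B3LYP-D3(BJ)/def2-TZVP the shifts in reaction energy are +5.8 kcal/mol for the trifluoromethyl member, +4.4 kcal/mol for the methyl member; the difference was +5.1 kcal/mol and becomes +3.7 kcal/mol: a change of 1.4 kcal/mol.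

In this class, where 865 pairs of 961 reactions are counted, by size, reaction energies shift by 4.4 kcal/mol in the median and differences change by 0.5 kcal/mol; eight in ten differences change by no more than 0.9 kcal/mol; a lower member can be named at B3LYP-D3(BJ)/def2-SVP in 624 pairs: at B3LYP-D3(BJ)/def2-TZVP the same member is lower in 541, the other in none, and the call is too close in 83; that count includes this pair.

Given a further pair from this class, the difference at B3LYP-D3(BJ)/def2-SVP serves as the estimate at B3LYP-D3(BJ)/def2-TZVP, to within 0.9 kcal/mol eight times out of ten; of the 624 ranked pairs the ranking survives in 541; the 0.5 kcal/mol of a difference compares with 4.4 kcal/mol for a reaction energy on its own: at least double; the counts compare one setting with the other and give no verdict on either level.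

This pair's own difference changes by 1.4 kcal/mol between the two settings, outside the rule's 0.9 kcal/mol; the trifluoromethyl member stays the lower member, at B3LYP-D3(BJ)/def2-SVP and at B3LYP-D3(BJ)/def2-TZVP.

How often such an estimate holds was counted on some computed cases of the class; for further cases it may hold less often.

On the same geometries the more reliable ωB97M-V/def2-TZVP gives reaction energies of -50.3 kcal/mol for the trifluoromethyl member and -45.2 kcal/mol for the methyl member.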